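Which bonds between the labelled atoms have to be broken and made in `CCC/C(C)=[C:6]1\[CH2:3][C:9](=O)[O:1]1>>CCCC(C)=[C:6]=[CH2:3].O=[C:9]=[O:1]`, and what stands at those atoms?

The step drawn here, read from left to right, is a loss of carbon dioxide from a 4-alkylidene beta-lactone to an allene.

C3-C9 and O1-C6 break, C3-C6 rises to a double bond, and C9-O1 rises to a double bond. No pair of atoms unbonded in the reactant becomes bonded. The reactant `CCC/C(C)=[C:6]1\[CH2:3][C:9](=O)[O:1]1` has a four-membered ring that runs from C6 to C3, on to C9, on to O1 and back to C6. C3 is a methylene carbon with two hydrogens, lying between C6 and C9. C9 is the carbonyl carbon of the lactone, with its carbonyl oxygen outside the ring and a single bond to the ring oxygen O1. C6 has a double bond out of the ring to a carbon that bears a methyl group and a propyl group. The product side holds two separate molecules. In the allene `[CH2:3]=[C:6]=C(C)CCC`, C3 is a methylene end and C6 is the middle carbon, doubly bonded to C3 and to the carbon with the methyl and propyl groups. In carbon dioxide `O=[C:9]=[O:1]`, C9 stands between O1 and the former carbonyl oxygen.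

The geometries come from B3LYP-D3(BJ)/def2-SVP and stay the same at both levels; each reaction energy is taken between the separate, relaxed molecules of the two sides; electronic energies in the gas phase are used throughout. From M06-2X/def2-TZVP to ωB97M-V/def2-TZVP this step's reaction energy goes from 0.8 kcal/mol to 2.2 kcal/mol; the shift is +1.4 kcal/mol. Among the 60 steps counted for this class, the shift has its median at +1.5 kcal/mol; +1.3 kcal/mol to +2.1 kcal/mol holds eight of ten; this step is among those counted and lies inside that span. With a further step of this class in hand, the class's rule gives that step's reaction energy at ωB97M-V/def2-TZVP as the one at M06-2X/def2-TZVP plus 1.5 kcal/mol, give or take 0.6 kcal/mol, that span's farthest reach from its median; such a margin covers the move from one level to the other and says nothing of the error left at the second. Worked on this step, 0.8 kcal/mol plus 1.5 kcal/mol makes 2.3 kcal/mol; the value computed at ωB97M-V/def2-TZVP is 2.2 kcal/mol; the two values lie 0.1 kcal/mol apart, inside the margin.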